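The reacting carbons in `COC(=O)[c:4]1[n:10][n:7][cH:5][n:6][n:1]1.Cl[C:3]#[CH:8]>>COC(=O)[C@:4]12[N:10]=[N:7][C@H:5]([N:6]=[N:1]1)[CH:8]=[C:3]2Cl` carry a methyl ester group on C4, a hydrogen on C5, a chlorine on C3 and a hydrogen on C8. As drawn, from left to right, this step is a Diels-Alder reaction of an azine with an alkyne. The azine `COC(=O)[c:4]1[n:10][n:7][cH:5][n:6][n:1]1` is a six-membered ring of four nitrogen atoms and two carbon atoms. On one side of the ring, C4 is linked to C5 through N1 and N6; on the other side, through N10 and N7. The ester group is joined to C4 through its carbonyl carbon. The alkyne `[CH:8]#[C:3]Cl` holds the triple bond C3-C8. Two bonds form, C4-C3 and C5-C8, and these link the alkyne carbons to the two ring carbons. C3-C8 drops to a double bond. C4-N1, C4-N10, N6-C5 and N7-C5 each drop to a single bond, while N1-N6 and N10-N7 each rise to a double bond. New in the product `COC(=O)[C@:4]12[N:1]=[N:6][C@H:5]([CH:8]=[C:3]1Cl)[N:7]=[N:10]2` is a bicyclic skeleton, in which C4 and C5 are bridgeheads linked by three two-atom bridges: N1-N6, N10-N7 and C3-C8. C4 now has four single bonds, to N1, N10, C3 and the ester group. C5 has four single bonds as well, to N6, N7, C8 and its hydrogen. The two barriers told here count from the separated molecules; in this class two molecules meet at the saddle point; all at B3LYP-D3(BJ)/def2-SVP, geometries and harmonic frequencies too, as ideal gases at 298.15 K and 1 atm each. A free energy of activation holds more than the electronic barrier: the changes in zero-point energy and thermal enthalpy, and the entropy change times minus the temperature. In electronic energy the barrier is 13.4 kcal/mol, in free energy 26.3 kcal/mol: this step's correction comes to +12.9 kcal/mol. Taken alone the entropy term amounts to +13.0 kcal/mol; joining two freely moving molecules into one unit at the saddle point trades translation and rotation for vibration. Over 182 counted steps of the class: a median correction of +14.5 kcal/mol, +12.5 kcal/mol to +16.4 kcal/mol for four in five; this step's correction lies inside that range. With 14.5 kcal/mol added, the electronic barrier met the barrier in free energy within 2.0 kcal/mol in at least four of five counted steps; the same serves for a further step of the class. The rule's answer for this step is 27.9 kcal/mol, the calculated barrier 26.3 kcal/mol; they part by 1.6 kcal/mol: inside the margin.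

How often such an estimate holds was counted on some computed cases of the class; for further cases it may hold less often.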